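`Fc1ccc([C:4]#[N+:1][O-:5])cc1.Cl[C:8]#[CH:3]`

Five atoms make up the ring in which the bonds change: C4, N1 and O5 on one partner, C8 and C3 on the other. As someone who makes molecules, I draw the whole thing out before anything else. Here is the reaction as drawn: `Fc1ccc([C:4]#[N+:1][O-:5])cc1.Cl[C:8]#[CH:3]>>Fc1ccc(-[c:4]2[n:1][o:5][cH:3][c:8]2Cl)cc1`. As drawn, from left to right, this step is a 1,3-dipolar cycloaddition of a nitrile oxide to an alkyne.

Take the left side. A benzene ring with fluorine para to C4 is attached to C4, C4 is triple-bonded to N1, and N1 is bonded to O5. N1 carries the formal positive charge and O5 the negative one. The small partner has just two carbons: C8 carries the chlorine, C3 carries the hydrogen, and a triple bond joins them.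

Now the right side, where the two molecules have become one. C4 is bonded to C8 and O5 is bonded to C3, so two bonds form, C4-C8 and O5-C3. N1 and O5 stay bonded to each other, and the ring closes through them. The benzene ring stays on C4, the chlorine stays on C8, and the hydrogen stays on C3. The carbon with the chlorine ends up next to the carbon with the benzene ring.

Anyone planning this reaction wants to know where the transition state stands on the path, how high it lies, and how far the two new bonds have come by then.

Two conventions apply from here on. Unless something else is named, an energy here is an electronic energy at B3LYP-D3(BJ)/def2-SVP in the gas phase and a barrier is counted from the complex of the two partners. By bond order is meant the Wiberg bond order in the IAO basis, by charge the IAO charge.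

Where on the path does the transition state lie? The transition state is reached at 25% of the stretch of the path in which the bonds change. The atoms to watch at that point are C4 and C8, and O5 and C3. 25% of the way along the stretch of the path in which the bonds change, the electronic energy at B3LYP-D3(BJ)/def2-SVP in the gas phase lies 18.1 kcal/mol above the complex of the two partners; C4-C8 measures 2.27 Å (bond order 0.25), O5-C3 measures 2.25 Å (0.23).

How high is the climb? It comes out as a barrier of 18.1 kcal/mol above the complex of the two partners, in electronic energy at B3LYP-D3(BJ)/def2-SVP in the gas phase. Next to it stands a barrier of 20.6 kcal/mol above the complex of the two partners, in electronic energy at ωB97M-V/def2-TZVP//B3LYP-D3(BJ)/def2-SVP in the gas phase.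

Is this transition state early or late? Early or late is judged here by the bond orders: on average the two forming bonds have come 20% of their way at the transition state (early under 40%, late over 60%), which makes it early; the place on the way, in per cent of the stretch, is a second measure.

Then go back to C4-C8 and O5-C3, the two bonds that form. 96% of the way along the stretch of the path in which the bonds change, the electronic energy at B3LYP-D3(BJ)/def2-SVP in the gas phase lies 62.6 kcal/mol below the complex of the two partners; C4-C8 measures 1.50 Å (bond order 1.13), O5-C3 measures 1.49 Å (1.05). The path goes on beyond the point at 96% of that stretch: the energy there is still 14.4 kcal/mol above the minimum at the product end of the path. The calculation gives a -77.0 kcal/mol reaction energy between the minima at the two ends of the path, in electronic energy at B3LYP-D3(BJ)/def2-SVP in the gas phase.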